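`C[C:8](=[O:2])/[CH:7]=[CH:1]\[O:4][C:9](=O)c1ccc(Br)cc1>>C/[C:8]([O:2][C:9](=O)c1ccc(Br)cc1)=[CH:7]/[CH:1]=[O:4]`

`C[C:8](=[O:2])/[CH:7]=[CH:1]\[O:4][CH:9]=O>>C/[C:8]([O:2][CH:9]=O)=[CH:7]/[CH:1]=[O:4]`

The two reactions drawn here belong to one class: read from left to right, each is a 1,5-shift of an acyl group between the two oxygens of an enol ester of a 1,3-dicarbonyl compound.

What stays the same in the 4-bromophenyl member and the hydrogen member is the four-carbon backbone: a methyl group on C8, the ketone oxygen O2 double-bonded to C8, the carbon-carbon double bond between C7 and C1, and the oxygen O4 on C1. Each starting molecule is an enol ester. O4 links the alkene carbon C1 to the acyl carbon C9, and C9 also carries a carbonyl oxygen of its own. In both reactions, O2-C9 forms and O4-C9 breaks. The acyl group passes from O4 to O2. The backbone changes with it: O2-C8 drops to a single bond, C8-C7 rises to a double bond, C7-C1 drops to a single bond and C1-O4 rises to a double bond.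

The one group that is changed is the group on C9. In the 4-bromophenyl member it is the 4-bromophenyl group, a benzene ring with bromine opposite the ring carbon bonded to C9. In the hydrogen member it is a hydrogen atom, which makes the starting molecule a formate ester. This group sits directly on C9, an atom that gains one bond and loses another. Each product is again an enol ester, now with O2 linking C8 to C9, and C1 is an aldehyde carbon with O4 as its carbonyl oxygen.

The barriers are given at B3LYP-D3(BJ)/def2-SVP, in the gas phase, all of them; a gap is called only where it is larger than 1.0 kcal/mol; no structure is optimised anew for the other kind of energy: geometries and harmonic frequencies are those of B3LYP-D3(BJ)/def2-SVP; the zero of both barriers is the reactant at its lowest located minimum; a free energy here means 298.15 K and an ideal gas at 1 atm for every molecule. The 4-bromophenyl member's barrier stands at 19.4 kcal/mol and the hydrogen member's at 14.5 kcal/mol in electronic energy, a gap of 4.9 kcal/mol with the hydrogen member as the lower. In free energy the calculation gives 19.3 kcal/mol for the 4-bromophenyl member and 15.0 kcal/mol for the hydrogen member; the hydrogen member's is the lower by 4.3 kcal/mol. The barriers move by -0.1 kcal/mol for the 4-bromophenyl member and by +0.5 kcal/mol for the hydrogen member between electronic energy and free energy; the hydrogen member's barrier less the 4-bromophenyl member's makes a gap of -4.9 kcal/mol before the change and of -4.3 kcal/mol after, a move of 0.6 kcal/mol. Among 311 counted pairs that 235 reactions of the class form, a gap moves by 0.4 kcal/mol in the median where a barrier moves by 0.6 kcal/mol (sizes alone), and by 0.7 kcal/mol or less in eight pairs of ten; the order that is called in electronic energy, in 175 pairs, stands in free energy in 148, is turned round in none and is too close to call in 27; the class's count takes in this pair too. Should a further pair of this class come up, carry the gap over from electronic energy to free energy unchanged and allow 0.7 kcal/mol, which covers eight cases of ten; against a gap's 0.4 kcal/mol, a barrier's own median move is 0.6 kcal/mol: more, but not twice as much; what is counted is what the change of the kind of energy does to a pair's gap, not the error of the harmonic treatment. Worked on this pair: a move of 0.6 kcal/mol, within the allowance of 0.7 kcal/mol; the order of the two holds, with the hydrogen member the lower in electronic energy as in free energy.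

How often such an estimate holds was counted on some computed cases of the class; for further cases it may hold less often.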